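The groups on the reacting atoms can be read directly off the drawn reaction, `Clc1ccccc1/[CH:9]=[S+:4]/[O-:5].FC(F)(F)[C:8]#[CH:3]>>FC(F)(F)[C:8]1=[CH:3][O:5][S:4][C@@H:9]1c1ccccc1Cl`. In the sulfine `Clc1ccccc1/[CH:9]=[S+:4]/[O-:5]`, C9 carries one hydrogen and an aryl ring, a phenyl ring with chlorine on the ring carbon next to the point of attachment. C9 is double-bonded to S4, which bears a formal positive charge, and S4 is singly bonded to O5, which bears a formal negative charge. The reacting chain of this molecule is C9, S4 and O5, with carbon at one end and oxygen at the other. The chlorine stands on the aryl ring, on none of these three atoms.

In the alkyne `FC(F)(F)[C:8]#[CH:3]`, a triple bond joins C8 and C3. C8 carries the trifluoromethyl group and C3 carries a hydrogen, which makes this a terminal alkyne with its one substituent on C8.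

Two bonds form in the reaction. C9-C8 forms, linking the aryl-bearing carbon of the sulfine to the substituted carbon of the alkyne, and O5-C3 forms, linking the oxygen to the terminal carbon. In the same step, C9-S4 drops to a single bond and C8-C3 drops to a double bond. No bond is drawn as broken.

The product `FC(F)(F)[C:8]1=[CH:3][O:5][S:4][C@@H:9]1c1ccccc1Cl` is a five-membered ring that runs through C8, C3, O5, S4 and C9 and closes back on C8, with sulfur and oxygen adjacent. The trifluoromethyl group stays on C8, now a ring alkene carbon. C3 keeps its hydrogen. The aryl ring and the hydrogen stay on C9, now a stereocentre, drawn as one configuration, between S4 and C8. The formal charges of the sulfine are absent from the drawn product.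

49 reactions that we have computed ourselves make up a card of this reaction's class: each, as drawn, a 1,3-dipolar cycloaddition of a sulfine (a thiocarbonyl oxide) to an alkyne, each with a path that joins its two ends; all of them are computed here along the path that bonds the substituted carbon of the alkyne to the carbon end of the dipole, and vary in the group trans to the oxygen on the thiocarbonyl S-oxide's hydrogen-bearing carbon and in the group on the triple bond; the same holds of this reaction, which is not one of them. The level is ωB97M-V/def2-TZVP//B3LYP-D3(BJ)/def2-SVP in the gas phase, the energies are electronic, and a barrier counts from the separated molecules. The card's barriers have a median of 16.8 kcal/mol, which is the card's estimate for this reaction; eight of ten lie between 14.8 kcal/mol and 23.4 kcal/mol. The card's test on itself: each member is left out in turn and given the median of the others; the mean absolute error is 2.6 kcal/mol, and 53% of the estimates lie within two kcal/mol. This reaction's barrier from the calculation itself is 16.2 kcal/mol. That lies inside the span of the card's middle eight tenths. The estimate missed by 0.6 kcal/mol, too high; that is smaller than the card's mean error of 2.6 kcal/mol. At the saddle point, for C9-C8 eight of ten of the card's reactions have 2.29 Å to 2.43 Å; their median, the estimate, is 2.35 Å, and the calculation gives 2.37 Å, 0.02 Å from it; for O5-C3 eight of ten of the card's reactions have 1.92 Å to 2.09 Å; their median, the estimate, is 2.02 Å, and the calculation gives 1.96 Å, 0.06 Å from it. Of the two forming bonds, estimate and calculation have the same one as the longer: C9-C8. By how far its bonds have changed, this is an early transition state.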